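`FC(F)(F)[C:1]([CH2:2][CH2:8][C:4](c1ccccc1)=[CH2:9])=[CH2:3]`

Look first at what the drawing carries. A trifluoromethyl group sits on C1 and a phenyl group sits on C4. C1 is double-bonded to the methylene end C3, and C4 is double-bonded to the methylene end C9. The two alkene units are linked through the chain C1, C2, C8, C4.

Here is the step: `FC(F)(F)[C:1]([CH2:2][CH2:8][C:4](c1ccccc1)=[CH2:9])=[CH2:3]>>FC(F)(F)[C:1](=[CH2:2])[CH2:3][CH2:9][C:4](c1ccccc1)=[CH2:8]`

Which bonds change? C8-C2 breaks and C9-C3 forms. C4-C8 rises to a double bond, and so does C1-C2. C4-C9 drops to a single bond, and so does C1-C3. Strip away the labels and both sides are one and the same structure, `C=C(CCC(=C)C(F)(F)F)c1ccccc1`.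

As drawn, from left to right, this step is a Cope rearrangement.

What would you expect from these structures alone? The forecaster reasoned that C1 and C4 would carry the greatest share of radical-like character at the transition state. The phenyl group on C4 should spread that character into its ring and should bring the barrier down appreciably. The trifluoromethyl group on C1 should give a smaller lowering. The forecaster concluded that the barrier should come out under that of the unsubstituted parent. The forecaster also reasoned that reactant and product were the same molecule and that the two sides should have equal energy.

Now for the calculation, and one convention comes ahead of it: unless something else is named, an energy here is an electronic energy at ωB97M-V/def2-TZVP on geometries from B3LYP-D3(BJ)/def2-SVP in the gas phase, and a barrier is counted from the reactant at its lowest located minimum.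

So how high is the climb? The calculation finds a barrier in electronic energy above the reactant at its lowest located minimum at ωB97M-V/def2-TZVP//B3LYP-D3(BJ)/def2-SVP in the gas phase that comes to 33.6 kcal/mol.

The blind forecast of 27.0 kcal/mol for the barrier in electronic energy above the reactant at its lowest located minimum at ωB97M-V/def2-TZVP//B3LYP-D3(BJ)/def2-SVP in the gas phase lies 6.6 kcal/mol under the calculated value.

From where do you start counting? Take the other starting point and you have a barrier in electronic energy above the minimum at the reactant end of the path at ωB97M-V/def2-TZVP//B3LYP-D3(BJ)/def2-SVP in the gas phase that comes to 33.6 kcal/mol.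

What happens when you keep the structures and change the method? On the geometries optimised at B3LYP-D3(BJ)/def2-SVP, the saddle point's and those of the minima on both sides, the barrier in electronic energy above the reactant at its lowest located minimum in the gas phase comes to 26.4 kcal/mol at B3LYP-D3(BJ)/def2-SVP, 28.2 kcal/mol at B3LYP-D3(BJ)/def2-TZVP, 31.1 kcal/mol at ωB97X-D/6-311+G(d,p), 31.9 kcal/mol at ωB97X-D/def2-TZVP and 33.6 kcal/mol at ωB97M-V/def2-TZVP.

Now take the shifts one at a time, each against the level of the geometries. Going from B3LYP-D3(BJ)/def2-SVP to B3LYP-D3(BJ)/def2-TZVP//B3LYP-D3(BJ)/def2-SVP, in electronic energy in the gas phase, raises the barrier, counted from the reactant at its lowest located minimum, by 1.8 kcal/mol. Next on the list, going from B3LYP-D3(BJ)/def2-SVP to ωB97X-D/6-311+G(d,p)//B3LYP-D3(BJ)/def2-SVP, in electronic energy in the gas phase, raises the barrier, counted from the reactant at its lowest located minimum, by 4.7 kcal/mol. And for the remaining pair, going from B3LYP-D3(BJ)/def2-SVP to ωB97X-D/def2-TZVP//B3LYP-D3(BJ)/def2-SVP, in electronic energy in the gas phase, raises the barrier, counted from the reactant at its lowest located minimum, by 5.5 kcal/mol.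

Where does the step lead, then? The two sides show a reaction energy in electronic energy between the separate, relaxed molecules of the two sides at ωB97M-V/def2-TZVP//B3LYP-D3(BJ)/def2-SVP in the gas phase that comes to 0.0 kcal/mol. The path has a reaction energy in electronic energy between the minima at the two ends of the path at ωB97M-V/def2-TZVP//B3LYP-D3(BJ)/def2-SVP in the gas phase that comes to 0.0 kcal/mol. It also has a reaction energy in electronic energy between the minima at the two ends of the path at B3LYP-D3(BJ)/def2-SVP in the gas phase that comes to 0.0 kcal/mol.

The blind forecast of 0.0 kcal/mol for the reaction energy in electronic energy between the separate, relaxed molecules of the two sides at ωB97M-V/def2-TZVP//B3LYP-D3(BJ)/def2-SVP in the gas phase is exactly the calculated value and counts as a hit.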